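`C/[CH:7]=[CH:8]/[CH2:9][SiH3:6]>>C[C@H:7]([CH:8]=[CH2:9])[SiH3:6]`

`c1ccc(/[CH:7]=[CH:8]/[CH2:9][SiH3:6])cc1>>c1ccc([C@H:7]([SiH3:6])[CH:8]=[CH2:9])cc1`

Read from left to right, both reactions drawn here are of one class: each is a 1,3-silyl shift of an allylsilane.

The same three carbons react in the methyl member and in the phenyl member: a chain of C7, C8 and C9, with a double bond drawn between C7 and C8 and a silyl group, whose silicon is Si6, on the methylene carbon C9. Each reactant is thus an allylsilane, and C7 and C8 each carry one hydrogen. In both reactions Si6-C7 forms and Si6-C9 breaks, so the silyl group changes ends of the chain. C9-C8 rises to a double bond, and C8-C7 drops to a single bond. C8, the middle atom of the chain, keeps its hydrogen and forms no bond to silicon. One group differs between the two reactions: the group on C7, a methyl group in the methyl member and a phenyl ring in the phenyl member. It sits directly on an atom that gains a bond, the carbon that receives silicon; C8 lies next to that carbon, and C9 is further off. In each product, C8 and C9 form a terminal vinyl group on C7. There C7 holds four different groups: hydrogen, the silyl group, the vinyl group, and the methyl group or phenyl ring.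

At 1.0 kcal/mol or less a gap counts as too close to call; no structure is optimised anew in the solvent model: the geometries are the gas-phase ones; the two barriers have the same kind of zero: the reactant at its lowest located minimum; the kind of energy and the level stay the same throughout: electronic energy, at B3LYP-D3(BJ)/def2-SVP.

In the gas phase, the methyl member has a barrier of 51.0 kcal/mol and the phenyl member one of 48.2 kcal/mol; between the two lies a gap of 2.8 kcal/mol, the phenyl member being the lower.

In a conductor-like polarizable continuum model of toluene one finds a barrier of 50.6 kcal/mol for the methyl member and of 47.7 kcal/mol for the phenyl member; the gap is 2.9 kcal/mol, and the lower barrier is the phenyl member's.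

Set against the gas phase, the conductor-like model of toluene moves the methyl member's barrier by -0.4 kcal/mol and the phenyl member's by -0.5 kcal/mol: the gap (the phenyl member's barrier less the methyl member's) goes from -2.8 kcal/mol to -2.9 kcal/mol and so moves by 0.1 kcal/mol.

Over 245 counted pairs, made of 186 reactions of this class, the same change of medium moves a barrier by 0.6 kcal/mol in the median and a pair's gap by 0.2 kcal/mol, sizes without sign; eight of ten gaps move by 0.5 kcal/mol or less; where the gap is called in the gas phase, in 158 pairs, the order holds in the conductor-like model of toluene in 154, turns in none and is too close to call in 4; this pair is among those counted.

If a further pair of this class is in question, the estimate of the gap in the conductor-like model of toluene is the gap in the gas phase, to within 0.5 kcal/mol in eight cases of ten; a barrier by itself moves by 0.6 kcal/mol in the median, at least twice as far as a gap (0.2 kcal/mol); these numbers are on the change of medium alone, not on how true the continuum model is.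

This pair's own move of the gap, 0.1 kcal/mol, lies within the 0.5 kcal/mol that covers eight cases of ten; the phenyl member has the lower barrier in the gas phase and in the conductor-like model of toluene alike: the order holds.

How often such an estimate holds was counted on some computed cases of the class; for further cases it may hold less often.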